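`CS[C:8](=[S:1])[O:7][C@@:6]1(C(F)(F)F)CCCC[CH2:2]1`

Take the ring of six reacting atoms at the saddle point, S1, C8, O7, C6, C2 and H2, and keep your eye on it while you read the step as drawn: `CS[C:8](=[S:1])[O:7][C@@:6]1(C(F)(F)F)CCCC[CH2:2]1>>CS[C:8]([SH:1])=[O:7].FC(F)(F)[C:6]1=[CH:2]CCCC1`. As drawn, from left to right, this step is a Chugaev elimination.

Now walk round those atoms in the reactant. S1 is double-bonded to C8, C8 is joined to O7, O7 to C6, C6 to C2, and C2 carries H2. C8 also bears the methylthio group, C6 bears the trifluoromethyl group, and C6 and C2 are neighbours in the carbocycle.

Which bonds must change? The H2-S1 bond forms. The H2-C2 bond breaks, and so does the C6-O7 bond. Compare the two sides and you find three further changes: C2-C6 rises to a double bond, O7-C8 rises to a double bond, and C8-S1 drops to a single bond. One molecule has become two.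

Where do the structures come from? The saddle point and the minima on both sides were optimised at B3LYP-D3(BJ)/def2-SVP, and every other level you meet here is a single point on those same structures. That leaves you two open questions. How high is this saddle point at each level? And how far apart do the levels put it?

Before any energy, note the setting, unless another is named: electronic energy, B3LYP-D3(BJ)/def2-SVP, the gas phase, with a barrier measured from the reactant at its lowest located minimum.

Start with the differences. Each of the three single-point levels departs from the geometry's own level in both functional and basis set, and among themselves they differ in basis set. Take the first of them: from B3LYP-D3(BJ)/def2-SVP to M06-2X/6-31G(d)//B3LYP-D3(BJ)/def2-SVP the barrier, counted from the reactant at its lowest located minimum, rises by 9.9 kcal/mol; both barriers are in electronic energy in the gas phase. What about the second? From B3LYP-D3(BJ)/def2-SVP to M06-2X/6-311+G(d,p)//B3LYP-D3(BJ)/def2-SVP the barrier, counted from the reactant at its lowest located minimum, rises by 7.2 kcal/mol; both barriers are in electronic energy in the gas phase. And the third? From B3LYP-D3(BJ)/def2-SVP to M06-2X/def2-TZVP//B3LYP-D3(BJ)/def2-SVP the barrier, counted from the reactant at its lowest located minimum, rises by 8.3 kcal/mol; both barriers are in electronic energy in the gas phase.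

Now you can ask for the barriers themselves, in the same order. For the geometry's own level, the climb to the saddle point comes out as a 30.6 kcal/mol barrier above the reactant at its lowest located minimum, in electronic energy at B3LYP-D3(BJ)/def2-SVP in the gas phase. The first single point assigns the step a 40.5 kcal/mol barrier above the reactant at its lowest located minimum, in electronic energy at M06-2X/6-31G(d)//B3LYP-D3(BJ)/def2-SVP in the gas phase. With the second, you read a 37.8 kcal/mol barrier above the reactant at its lowest located minimum, in electronic energy at M06-2X/6-311+G(d,p)//B3LYP-D3(BJ)/def2-SVP in the gas phase. The third gives the step a 38.9 kcal/mol barrier above the reactant at its lowest located minimum, in electronic energy at M06-2X/def2-TZVP//B3LYP-D3(BJ)/def2-SVP in the gas phase.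

What separates the two ends of the step, the reactant and the pair of product molecules? Again, begin at the geometry's own level, where the calculation finds a reaction energy that comes to 7.6 kcal/mol between the separate, relaxed molecules of the two sides, in electronic energy at B3LYP-D3(BJ)/def2-SVP in the gas phase. The first single point has a reaction energy that comes to 13.6 kcal/mol between the separate, relaxed molecules of the two sides, in electronic energy at M06-2X/6-31G(d)//B3LYP-D3(BJ)/def2-SVP in the gas phase. Next you have a reaction energy that comes to 6.7 kcal/mol between the separate, relaxed molecules of the two sides, in electronic energy at M06-2X/6-311+G(d,p)//B3LYP-D3(BJ)/def2-SVP in the gas phase. The third single point closes the series with a reaction energy that comes to 4.8 kcal/mol between the separate, relaxed molecules of the two sides, in electronic energy at M06-2X/def2-TZVP//B3LYP-D3(BJ)/def2-SVP in the gas phase.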